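`C[C:7](=[CH:9][CH-:6][N+:3](c1ccco1)=[CH2:8])[CH3:5]`

H5-C8 has to be made and H5-C5 broken in `C[C:7](=[CH:9][CH-:6][N+:3](c1ccco1)=[CH2:8])[CH3:5]>>C[C:7](/[CH:9]=[CH:6]\[N:3](c1ccco1)[CH3:8])=[CH2:5]`: what does this step change at the atoms between them, and how high is its barrier?

As drawn, from left to right, this step is a [1,6] shift of hydrogen from a methyl group, cis to the dipole on the far carbon of the vinyl group, to the methylene end of a vinyl azomethine ylide, giving an N-methyl-1-aminodiene.

In the reactant, N3 bears the formal positive charge and has three neighbours: C8, C6 and the furan ring carbon next to the ring oxygen. N3-C8 is drawn double, and C8 is a methylene end with two hydrogens. C6 bears the formal negative charge and one hydrogen, and is joined to C9. C9 bears one hydrogen and is drawn double to C7. C7 carries two methyl groups: an unlabelled one and C5, whose three hydrogens include H5.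

H5-C5 breaks and H5-C8 forms. C5-C7 rises to a double bond, C7-C9 drops to a single bond, C9-C6 rises to a double bond and N3-C8 drops to a single bond. In the product the formal charges are gone: C8 is a methyl group on N3, C5 is a methylene end on C7, and C7 and N3 stand cis across C9-C6.

In this class one molecule passes through the saddle point; its barriers here are measured from the reactant at its lowest located minimum, at B3LYP-D3(BJ)/def2-SVP, gas phase, on that level's own geometries and harmonic frequencies. To the electronic barrier is added the change in zero-point energy, the energy that a molecule's vibrations keep even at absolute zero. This step's correction, -1.4 kcal/mol, is the barrier with zero-point energy, 2.9 kcal/mol, less the electronic barrier, 4.3 kcal/mol. Among 127 steps of this class the correction runs from -2.1 kcal/mol to -1.2 kcal/mol in four cases of five, with -1.6 kcal/mol as its median; the step told here lies inside that range. The class's lesson for a further step: electronic barrier less 1.6 kcal/mol for the barrier with zero-point energy; a margin of 0.5 kcal/mol covered at least four in five counted steps. The rule's answer for this step is 2.7 kcal/mol, the calculated barrier 2.9 kcal/mol; they part by 0.2 kcal/mol: inside the margin.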